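`CN(C)[C:9]([O:2][C@@H:5](C1CC1)[CH:1]=[CH2:8])=[CH2:7]`

Look at the bonds that have to change. C7-C8 forms, and O2-C5 breaks. Those are the two ends of the event; the other four bonds lie between them. C9-O2 rises to a double bond, C5-C1 rises to a double bond, C7-C9 drops to a single bond, and C1-C8 drops to a single bond. You start from `CN(C)[C:9]([O:2][C@@H:5](C1CC1)[CH:1]=[CH2:8])=[CH2:7]` and you arrive at `CN(C)[C:9](=[O:2])[CH2:7][CH2:8]/[CH:1]=[CH:5]\C1CC1`. What does that do to the molecule as drawn? The oxygen O2 that linked C5 to C9 ends up as the oxygen of an amide carbonyl group, and the cyclopropyl ring stays on C5 throughout.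

What does the saddle point look like? There the reacting atoms form a ring of six atoms, and its shape is a boat. The geometries, saddle point and minima alike, were optimised at B3LYP-D3(BJ)/def2-SVP in the gas phase; every other level you will meet is a single point on them.

Now the questions. How high is the barrier? And how does the number differ when you ask another level about the same structures? You need a convention for the energies: what follows is electronic energy at B3LYP-D3(BJ)/def2-SVP in the gas phase wherever nothing else is named, with each barrier counted from the reactant at its lowest located minimum.

Take the barriers one level after another: with the saddle point and the minima on both sides kept as optimised at B3LYP-D3(BJ)/def2-SVP, the barrier in electronic energy above the reactant at its lowest located minimum in the gas phase comes to 21.9 kcal/mol at B3LYP-D3(BJ)/def2-SVP, 21.1 kcal/mol at B3LYP-D3(BJ)/6-31G(d), 20.8 kcal/mol at B3LYP-D3(BJ)/def2-TZVP, 29.0 kcal/mol at M06-2X/6-311+G(d,p) and 25.2 kcal/mol at PBE0-D3(BJ)/def2-SVP.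

What about the energy of the whole step? At the geometry's own level you get a reaction energy of -32.9 kcal/mol in electronic energy between the separate, relaxed molecules of the two sides at B3LYP-D3(BJ)/def2-SVP in the gas phase. With the triple-zeta basis you get a reaction energy of -33.0 kcal/mol in electronic energy between the separate, relaxed molecules of the two sides at B3LYP-D3(BJ)/def2-TZVP//B3LYP-D3(BJ)/def2-SVP in the gas phase.

Then the shifts of the barrier, in the same order of levels. To begin, set against B3LYP-D3(BJ)/def2-SVP, B3LYP-D3(BJ)/6-31G(d)//B3LYP-D3(BJ)/def2-SVP moves the barrier, counted from the reactant at its lowest located minimum, by 0.8 kcal/mol, which counts as about the same, both in electronic energy in the gas phase. Next, set against B3LYP-D3(BJ)/def2-SVP, B3LYP-D3(BJ)/def2-TZVP//B3LYP-D3(BJ)/def2-SVP lowers the barrier, counted from the reactant at its lowest located minimum, by 1.1 kcal/mol, both in electronic energy in the gas phase. Changing level again, set against B3LYP-D3(BJ)/def2-SVP, M06-2X/6-311+G(d,p)//B3LYP-D3(BJ)/def2-SVP raises the barrier, counted from the reactant at its lowest located minimum, by 7.1 kcal/mol, both in electronic energy in the gas phase. Finally, set against B3LYP-D3(BJ)/def2-SVP, PBE0-D3(BJ)/def2-SVP//B3LYP-D3(BJ)/def2-SVP raises the barrier, counted from the reactant at its lowest located minimum, by 3.2 kcal/mol, both in electronic energy in the gas phase.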